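The reactant `c1cc[nH]c1` is a five-membered ring made of one nitrogen and four carbons, and every ring atom carries one hydrogen. In the labelled drawing `c1c[nH:9][cH:7][cH:1]1`, N9 bears its own hydrogen and is bonded to C7. C7 is bonded in turn to C1, and C1 holds H1. The reacting atoms are thus three neighbours in the ring plus one hydrogen. In the product `C1=[C-:1][CH2:7][NH:9][CH+]1`, the former H1 stands on C7, which now carries two hydrogens and is a saturated carbon between N9 and C1. C1 is left with no hydrogen and is drawn with a negative formal charge. The carbon on the other side of N9 is drawn with a positive formal charge. The step is therefore a shift of a hydrogen from one carbon to the adjacent one: C1-H1 breaks and C7-H1 forms. At the saddle point C1, C7 and H1 make up a three-membered ring. N9 lies outside that ring, joined to it through C7.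

The saddle point and the minima on both sides of it were optimised at B3LYP-D3(BJ)/def2-SVP in the gas phase. Every other level enters as a single point on those structures. Two questions are open. How high is the barrier of this hydrogen shift? By how much does that number differ when another level evaluates the same structures?

For what comes next, energies are given in electronic energy at B3LYP-D3(BJ)/def2-SVP in the gas phase, unless something else is named, and a barrier is counted from the minimum at the reactant end of the path. The shifts are taken before the barriers themselves, starting with the level that keeps the basis set of the optimisation. Set against B3LYP-D3(BJ)/def2-SVP, B3LYP/def2-SVP//B3LYP-D3(BJ)/def2-SVP moves the barrier, counted from the minimum at the reactant end of the path, by 0.1 kcal/mol, which counts as about the same, both in electronic energy in the gas phase. Next is the level with another name in both of its parts. Set against B3LYP-D3(BJ)/def2-SVP, M06-2X/def2-TZVP//B3LYP-D3(BJ)/def2-SVP lowers the barrier, counted from the minimum at the reactant end of the path, by 1.2 kcal/mol, both in electronic energy in the gas phase.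

The barriers come in the same order of levels. For the migration of H1 from C1 to C7, the barrier in electronic energy above the minimum at the reactant end of the path in the gas phase, always with the saddle point and the minima on both sides as optimised at B3LYP-D3(BJ)/def2-SVP, comes to 76.8 kcal/mol at B3LYP-D3(BJ)/def2-SVP, 76.7 kcal/mol at B3LYP/def2-SVP and 75.6 kcal/mol at M06-2X/def2-TZVP.

What remains is the energy of the product with its two formal charges, counted against the reactant. At the level of the optimisation the calculation finds a reaction energy of 66.9 kcal/mol in electronic energy between the minima at the two ends of the path at B3LYP-D3(BJ)/def2-SVP in the gas phase. The first single point yields a reaction energy of 66.9 kcal/mol in electronic energy between the minima at the two ends of the path at B3LYP/def2-SVP//B3LYP-D3(BJ)/def2-SVP in the gas phase. The second single point comes out as a reaction energy of 67.1 kcal/mol in electronic energy between the minima at the two ends of the path at M06-2X/def2-TZVP//B3LYP-D3(BJ)/def2-SVP in the gas phase.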